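`CC(C)(C)[C@@H:6]1[CH:4]=[CH:3][CH2:8][S:5]1(=O)=O`

A tert-butyl group sits on C6 of the five-membered ring, and C6 also carries one hydrogen, which makes it a stereocentre. C6 is bonded to S5, the sulfur of a sulfonyl group with its two oxygens, and on its other side to C4, one carbon of the ring's single carbon-carbon double bond. The partner in that double bond, C3, is bonded to C8, a methylene carbon, and C8 is the second ring neighbour of S5. The sulfur thus holds two different carbons: C6 bears the tert-butyl group, and C8 bears two hydrogens. The reaction as drawn is `CC(C)(C)[C@@H:6]1[CH:4]=[CH:3][CH2:8][S:5]1(=O)=O>>CC(C)(C)/[CH:6]=[CH:4]\[CH:3]=[CH2:8].O=[S:5]=O`. Both bonds to sulfur are lost in this one step: C6-S5 breaks and C8-S5 breaks, and the sulfur departs with its two oxygens as sulfur dioxide. The four carbons C6, C4, C3 and C8 stay joined as an open chain, and the bonding along that chain is rewritten. C6-C4 rises to a double bond, C3-C8 rises to a double bond, and C4-C3 drops to a single bond. One ring has become two molecules, a diene and sulfur dioxide, and the two share no atom. C4 and C3 each keep their one hydrogen and C8 keeps its two, so the diene ends in a methylene group at C8. None of the bonds inside the tert-butyl group changes. In the diene as drawn, the tert-butyl group and C3 stand cis to each other across C6-C4. C6 now has three neighbours, so the stereocentre is gone. How high is the barrier to this loss of sulfur dioxide? No structure was relaxed in a solvent: each number there rests on single points at the gas-phase geometries and is set against the gas phase; energies are electronic, at B3LYP-D3(BJ)/def2-SVP, the barrier counted from the minimum at the reactant end of the path; 0.5 kcal/mol or less counts as about the same. For the extrusion from the ring, the calculation finds a barrier of 27.0 kcal/mol in the gas phase. With the conductor-like model, acetonitrile raises the barrier by 1.1 kcal/mol; toluene raises it by 0.7 kcal/mol. With SMD, acetonitrile raises the barrier by 1.0 kcal/mol; toluene raises it by 0.4 kcal/mol: the second counts as about the same as in the gas phase. The conductor-like model and SMD lie within 0.5 kcal/mol of each other in the barrier, for each solvent. Charges are IAO charges. The labelled atoms as drawn are the four ring carbons C6, C4, C3 and C8 and the sulfur S5, and the bonds that change at them are C6-S5, C8-S5, C6-C4, C3-C8 and C4-C3. At the transition state the labelled atoms bear 0.67 e less charge, signs aside, than at the reactant end of the path. Take 100 steps computed alike whose labelled atoms bear over 0.10 e less charge, signs aside, at the transition state: acetonitrile in the conductor-like model lowers the barrier in 31 of them, leaves it about the same in 37 and raises it in 32; this step is among the 32 with the higher barrier; in SMD acetonitrile raises this step's barrier. On the same geometries the more reliable ωB97M-V/def2-TZVP gives this step a gas-phase barrier of 42.0 kcal/mol.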